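`C[C:3](C)=[C:6]=O.C[Si](C)(C)[C:2]#[CH:7]>>C[Si](C)(C)[C:2]1=[CH:7][C:6](=O)[C:3]1(C)C`

`C[C:3](C)=[C:6]=O.C[C:2]#[CH:7]>>C[C:3]1(C)[C:6](=O)[CH:7]=[C:2]1C`

The pair shown is made of two reactions of a single class: each time, from left to right as drawn, a [2+2] cycloaddition of a ketene with an alkyne to a cyclobutenone.

Same in both, the trimethylsilyl member and the methyl member: the left-hand side is two molecules, and one of them is the ketene `C[C:3](C)=[C:6]=O`, with C3 double-bonded to C6. The other is an alkyne, with C2 triple-bonded to C7 and a hydrogen on C7: `[CH:7]#[C:2][Si](C)(C)C` in the trimethylsilyl member, `[CH:7]#[C:2]C` in the methyl member. The right-hand side is one molecule, a cyclobutenone with a four-membered ring: `C[C:3]1(C)[C:6](=O)[CH:7]=[C:2]1[Si](C)(C)C` in the trimethylsilyl member, `C[C:2]1=[CH:7][C:6](=O)[C:3]1(C)C` in the methyl member. Going through the ring atom by atom: C3, C6, C7, C2, then back to C3.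

Bond bookkeeping, the same for both members. C3-C2 forms, and C6-C7 forms. C3-C6 drops to a single bond. C7-C2, triple on the left-hand side, is double on the right-hand side. No link between two atoms is gone outright.

The one group that changes is the one on C2: trimethylsilyl, attached through silicon, in the trimethylsilyl member; methyl, attached through carbon, in the methyl member. On both sides of each reaction it sits directly on C2, an atom whose bonds change: on the alkyne carbon at the left, on the ring carbon bonded to C3 and C7 at the right.

Only the kind of energy changes; level and medium stay B3LYP-D3(BJ)/def2-SVP and the gas phase; lower means further towards the negative; at 1.0 kcal/mol or less apart, two reaction energies are too close to call; a reaction energy is, for both members, the difference between the separate, relaxed molecules of the two sides, left-hand side subtracted from right-hand side; the structures of reactants and products were optimised once, at B3LYP-D3(BJ)/def2-SVP, and their harmonic frequencies come from that level too; the conditions behind a free energy are an ideal gas at 1 atm for each molecule, and 298.15 K; where two molecules become one, the free motion of two is traded for vibration in one, and the entropy so lost puts the reaction energy in free energy above the electronic one.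

The reaction energies in electronic energy are -39.9 kcal/mol (the trimethylsilyl member) and -46.4 kcal/mol (the methyl member), so that the methyl member lies 6.5 kcal/mol lower.

In free energy, -24.5 kcal/mol is computed as the reaction energy of the trimethylsilyl member, -30.7 kcal/mol as that of the methyl member, so that the methyl member lies 6.2 kcal/mol lower.

On paper, the methyl member's reaction forwards and the trimethylsilyl member's backwards add up to an exchange, whose energy is the methyl member's reaction energy less the trimethylsilyl member's.

The trimethylsilyl member's reaction energy shifts by +15.4 kcal/mol between electronic energy and free energy; the methyl member's shifts by +15.7 kcal/mol; that takes the difference from -6.5 kcal/mol to -6.2 kcal/mol: a change of 0.3 kcal/mol.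

In this class, where 83 pairs of 74 reactions are counted, a pair's difference changes by a median of 0.7 kcal/mol, against 15.9 kcal/mol for a reaction energy alone, both as sizes; in eight pairs out of ten the change is 1.4 kcal/mol or less; of 77 pairs with a lower member in electronic energy, that member is still the lower in free energy in 70, the other one in none, and the call is too close in 7; this pair is one of the pairs counted for the class.

For a pair of the class that was not counted, carry the difference in electronic energy over unchanged; eight times out of ten the difference in free energy lies within 1.4 kcal/mol of that; of the 77 ranked pairs the ranking survives in 70; for a single reaction energy the median shift is 15.9 kcal/mol: at least twice a difference's 0.7 kcal/mol; the 1.4 kcal/mol reflects how the differences scatter, not how accurate the harmonic treatment is.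

This pair: a change of 0.3 kcal/mol in the difference, within the 1.4 kcal/mol that covers eight pairs in ten; the ranking is the same both times: the methyl member lies lower in electronic energy and in free energy.

How often such an estimate holds was counted on some computed cases of the class; for further cases it may hold less often.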